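In `[CH3:6][OH:8].FC(F)[C:1](c1cccc(C(F)(F)F)c1)=[O:7]>>[CH2:6]=[O:8].FC(F)[C@H:1](c1cccc(C(F)(F)F)c1)[OH:7]`, which bonds have to change, and what sits at the reacting atoms?

Start with the bonds. Two form, H6-C1 and H8-O7, and two break, H6-C6 and O8-H8. As drawn, from left to right, this step is an uncatalysed transfer of two hydrogens from an alcohol to a carbonyl group.

The alcohol here is methanol, `[CH3:6][OH:8]`. Its carbon, C6, bears three hydrogens, one of them H6, and is joined to O8, which bears H8. The carbonyl group belongs to the ketone `[O:7]=[C:1](c1cccc(C(F)(F)F)c1)C(F)F`, where C1 is the carbonyl carbon and O7 its oxygen. Besides O7, C1 bears two carbon substituents. One is a difluoromethyl group, whose carbon carries two fluorines and one hydrogen. The other is a benzene ring, and that ring carries a trifluoromethyl group meta to C1.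

On the alcohol side, C6-O8 rises to a double bond, and the product is formaldehyde, `[CH2:6]=[O:8]`, with C6 bearing two hydrogens. On the ketone side, C1-O7 drops to a single bond, and `[OH:7][C@@H:1](c1cccc(C(F)(F)F)c1)C(F)F` is a secondary alcohol: C1 now bears the former H6 and O7 now bears the former H8. With four different groups on it, C1 is a stereocentre, drawn in one configuration.

One level throughout, B3LYP-D3(BJ)/def2-SVP, gas phase, geometries and harmonic frequencies included; in this class two molecules meet at the saddle point; each barrier is taken from the separated molecules. At absolute zero the vibrations still hold energy, the zero-point energy; its change up to the saddle point corrects the electronic barrier. This step's barrier is 21.4 kcal/mol in electronic energy and 18.5 kcal/mol with zero-point energy: a correction of -2.9 kcal/mol. The class is counted over 131 steps: their median correction is -2.4 kcal/mol, and four in five of them fall between -2.9 kcal/mol and -2.0 kcal/mol; the step told here lies at the lower end of that range. A margin of 0.5 kcal/mol around the electronic barrier less 2.4 kcal/mol took in at least four in five of these steps: keep it for a further step. Applied here the rule yields 19.0 kcal/mol, the calculation 18.5 kcal/mol; that leaves 0.5 kcal/mol, which is inside the margin. On the same geometries the more reliable ωB97M-V/def2-TZVP gives this step an electronic barrier of 30.6 kcal/mol.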